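Question: for the shift of a hydroxyl group in `C/[C:6](O)=[C:4](/C)[CH:3](O)[OH:1]>>C[C:6](O)([OH:1])/[C:4](C)=[CH:3]/O`, how high is the barrier, how long are the two changing carbon-oxygen bonds at the saddle point, and where on the path does the saddle point lie?

The forecaster could see the two drawn structures, the bonds that change, the level and the medium. It could see no energy, no distance and no bond order. What the structures show is this. In the reactant `C/[C:6](O)=[C:4](/C)[CH:3](O)[OH:1]` the atom C3 carries two hydroxyl groups, one of them O1, and C6 carries one hydroxyl group and a methyl group. In the product `C/[C:4](=[CH:3]\O)[C:6](C)(O)[OH:1]` it is C6 that carries two hydroxyl groups. C3-O1 breaks and C6-O1 forms. C6-C4 drops to a single bond, and C3-C4 rises to a double bond. The reacting atoms O1, C3, C4 and C6 make up a ring of four atoms at the transition state.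

The forecaster reasoned that a neutral closed-shell molecule lacks a proper orbital match for such a migration of oxygen. It pictured a polarized transition state, with electron density gathered on O1 and positive charge spread over the three carbon atoms. The hydroxyl groups on C3 and C6 and the two methyl groups were expected to steady that positive charge. The forecaster concluded that these groups would bring the cost down but that the rearrangement would still be expensive without a surrounding medium. The forecaster thought that O1 would interact with the whole three-carbon unit, and it expected both partial bonds to be long. The breaking bond should be the shorter of the two, the forecaster argued, since the hydroxyl group left on C3 would keep O1 closer. The forecaster judged that reactant and product are of the same type, that the step should be close to thermoneutral, and that the transition state should lie in the middle of the path.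

Now the calculation, beginning with the geometry. The optimised saddle point has C6-O1 measuring 2.21 Å at the transition state; the forecast of 2.10 Å for C6-O1 was 0.11 Å too short, which counts as a hit. The bond to the carbon atom that O1 leaves comes next, with C3-O1 measuring 2.16 Å; on this distance, the forecast of 1.98 Å for C3-O1 was 0.18 Å too short.

For the height of the saddle point a convention is needed: energies are given in electronic energy at M06-2X/def2-TZVP//B3LYP-D3(BJ)/def2-SVP in the gas phase, unless something else is named, and a barrier is counted from the minimum at the reactant end of the path. The climb comes out as a 61.0 kcal/mol barrier in electronic energy above the minimum at the reactant end of the path at M06-2X/def2-TZVP//B3LYP-D3(BJ)/def2-SVP in the gas phase. The blind forecast of 40.0 kcal/mol for the barrier in electronic energy above the minimum at the reactant end of the path at M06-2X/def2-TZVP//B3LYP-D3(BJ)/def2-SVP in the gas phase was 21.0 kcal/mol too low.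

There remains the place of the saddle point on the path, which is read from bond orders; by bond order is meant the Wiberg bond order in the IAO basis, by charge the IAO charge, at B3LYP-D3(BJ)/def2-SVP. In the calculation C3-O1 has made 69% of its change in bond order at the transition state, while C6-O1 has made 28% of its change in bond order. Over both bonds, the two forming and breaking bonds have made 48% of their change in bond order on average. As to the position, the blind forecast that the transition state would be central holds: the transition state is central.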